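In `C[C:9]([CH:2]=[CH2:5])=[CH2:6].CO/[CH:3]=[CH:4]/C#N>>CO[C@@H:3]1[CH2:5][CH:2]=[C:9](C)[CH2:6][C@H:4]1C#N` the bonds to be made are C5-C3 and C6-C4, and a ring of six carbons closes through them. Nothing is drawn as breaking outright: C3-C4 drops to a single bond, C5-C2 and C9-C6 drop to single bonds, and C2-C9 rises to a double bond. That is the methyl member, with the diene `[CH2:5]=[CH:2][C:9](=[CH2:6])C`. The other member takes the diene `[CH2:5]=[CH:2][C:9](=[CH2:6])C(F)(F)F` and the same `CO/C=C/C#N`: the trifluoromethyl group stands on C9 in place of the methyl group, and the two reactions differ in that group alone.

Where does that group sit relative to the reacting atoms? C9 itself takes part in neither new bond. It is joined directly to C6, an end of C6-C4, and through C2 to C5, an end of C5-C3. Two things have to be known. What happens to the barrier when the group on C9 is exchanged? And does the exchange touch both new bonds, or one of them?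

The barrier question needs energies. What follows is electronic energy at ωB97M-V/def2-TZVP on geometries from B3LYP-D3(BJ)/def2-SVP in the gas phase, with each barrier counted from the separated molecules, wherever nothing else is named. On exchanging the group on C9, from the methyl member to the trifluoromethyl member the barrier in electronic energy above the separated molecules at ωB97M-V/def2-TZVP//B3LYP-D3(BJ)/def2-SVP in the gas phase goes down by 4.0 kcal/mol, from 27.8 kcal/mol to 23.8 kcal/mol.

A barrier is one number for the whole event, and the bonds have to be looked at one by one. C6 stands next to C9, and the inquiry opens there. How long is C6-C4 at each transition state? In the calculation, C6-C4 at the transition state of the methyl member, 2.28 Å, is longer than that bond at the transition state of the trifluoromethyl member, 2.17 Å. Can a distance alone tell how far a bond has come? By bond order is meant the Wiberg bond order in the IAO basis, at B3LYP-D3(BJ)/def2-SVP, and on that measure the share of its change in bond order that C6-C4 has made at the transition state of the methyl member, 36%, and that at the transition state of the trifluoromethyl member, 40%, are about the same.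

Does C5-C3, whose nearer end lies two bonds from C9, answer in the same way? At the C5 end of the diene, C5-C3 at the transition state of the trifluoromethyl member, 2.31 Å, is longer than that bond at the transition state of the methyl member, 2.15 Å. As for bond order, the share of its change in bond order that C5-C3 has made at the transition state of the methyl member, 42%, is larger than that at the transition state of the trifluoromethyl member, 34%.

Then each transition state has to be read alone, one distance against the other: C6-C4 at the transition state of the methyl member, 2.28 Å, is longer than C5-C3, 2.15 Å, and C5-C3 at the transition state of the trifluoromethyl member, 2.31 Å, is longer than C6-C4, 2.17 Å. How far along the path does each saddle point stand? The transition state is early in both members. Where does the step end, once both bonds are made? The reaction energy in electronic energy between the separate, relaxed molecules of the two sides at ωB97M-V/def2-TZVP//B3LYP-D3(BJ)/def2-SVP in the gas phase for the methyl member, -41.5 kcal/mol, is higher than that for the trifluoromethyl member, -44.0 kcal/mol.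

Which C5-C3 distance stands beside which barrier in this pair?

In this pair the lower barrier in electronic energy above the separated molecules at ωB97M-V/def2-TZVP//B3LYP-D3(BJ)/def2-SVP in the gas phase goes with the longer C5-C3 distance at the transition state.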